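The bonds to be made and broken can be read from the reaction as drawn: `FC(F)(F)[C:3]#[N+:2][O-:8].CN(C)/[CH:6]=[CH:9]/C=O>>CN(C)[C@@H:6]1[C:3](C(F)(F)F)=[N:2][O:8][C@H:9]1C=O`. The step drawn here, read from left to right, is a 1,3-dipolar cycloaddition of a nitrile oxide to an alkene. Two bonds have to be made, C3-C6 and O8-C9, and no bond has to be broken outright. C3-N2 drops from a triple to a double bond, and C6-C9 drops to a single bond. O8-N2 is drawn as a single bond on both sides of the arrow. The nitrile oxide `[O-:8][N+:2]#[C:3]C(F)(F)F` brings a chain of three reacting atoms, C3, N2 and O8. N2 carries a formal positive charge and O8 a formal negative charge. C3 has one substituent, the trifluoromethyl group, and carries no hydrogen. The alkene `CN(C)/[CH:6]=[CH:9]/C=O` is a neutral molecule that brings two reacting atoms, C6 and C9. C6 bears the dimethylamino group and one hydrogen, and C9 bears the formyl group and one hydrogen. The ends are paired as drawn: C3 bonds to C6, the carbon with the dimethylamino group, and O8 bonds to C9, the carbon with the formyl group. In the transition state the formyl group is s-cis to the reacting C6-C9 double bond, and the reacting atoms form a ring of five atoms. New in the product `CN(C)[C@@H:6]1[C:3](C(F)(F)F)=[N:2][O:8][C@H:9]1C=O` is a five-membered ring, closed by C3-C6 and O8-C9. The formal charges on N2 and O8 are gone, and C6 and C9 are stereocentres as drawn. The formyl group, the dimethylamino group and the trifluoromethyl group stay intact. Gas phase, electronic energies, barriers from the separated molecules; the geometries come from B3LYP-D3(BJ)/def2-SVP. From M06-2X/def2-TZVP to ωB97M-V/def2-TZVP this step's barrier goes from 20.0 kcal/mol to 16.5 kcal/mol: by -3.5 kcal/mol. The 1,453 steps of its class computed alike show -3.1 kcal/mol in the median for that change, eight of ten between -3.7 kcal/mol and -2.2 kcal/mol: this step lies inside that span. For a next step of this class computed alike: add the class's median to the barrier at M06-2X/def2-TZVP and allow for 0.9 kcal/mol: so near the sum came to the barrier at ωB97M-V/def2-TZVP in eight of ten or more of these steps. Tried on this step: 16.9 kcal/mol expected, 16.5 kcal/mol found at ωB97M-V/def2-TZVP: off by 0.4 kcal/mol, inside the allowance.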